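On seeing the two structures, the forecaster thought at once of a thermal closure of two double bonds into a ring of four atoms. It reasoned that such a closure is forbidden by orbital symmetry for a closed-shell path, so the barrier should be very high.

What do the drawn structures require? The reaction is `C[C:4](O)=[O:3].C[C:7](C)=[CH2:9]>>C[C@@:4]1(O)[O:3][CH2:9][C:7]1(C)C`. C4-C7 forms and O3-C9 forms, and the product `C[C:7]1(C)[CH2:9][O:3][C@@:4]1(C)O` is an oxetane that bears a hydroxyl group and a methyl group on C4 and two methyl groups on C7. For the names used from here on, partner A is `[CH2:9]=[C:7](C)C`, which bears C7 and C9, and partner B is `C[C:4](=[O:3])O`, which bears O3 and C4.

Which contact would be the closer one at the saddle point? The forecaster reasoned that C9 is an open methylene end within reach of the lone pairs on O3, so O3-C9 should be fairly short there. It argued that positive character would grow on C7 and that the two methyl groups there would stabilise it. The forecaster pictured C4-C7 as a reluctant contact between two fully substituted carbons, and it expected a clearly longer separation for that bond.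

Where on the path would the saddle point lie? The forecaster thought that both partners would have to be distorted a great deal before bonding could repay the cost. It concluded that the transition state should be late and should look like a twisted oxetane.

Now to the optimised saddle point, whose reacting atoms form a ring of four atoms. Its carbon-carbon contact appears as C4-C7 measuring 2.05 Å at the transition state. The forecast of 2.25 Å for C4-C7 was 0.20 Å too long.

The carbon-oxygen contact comes next, and the same structure has O3-C9 measuring 1.96 Å. On this second distance, the forecast of 1.95 Å for O3-C9 was 0.01 Å too short, which counts as a hit.

How far have the two new bonds come? A word on the scheme is needed here: bond orders are Wiberg bond orders in the IAO basis and charges are IAO charges, at B3LYP-D3(BJ)/def2-SVP. By that count, C4-C7 has made 42% of its change in bond order at the transition state, and O3-C9 has made 38% of its change in bond order. As to the place of the saddle point on the path, the blind forecast that the transition state would be late does not hold: the transition state is central.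

How high is the climb? The convention for the energies is this: what follows is electronic energy at ωB97M-V/def2-TZVP on geometries from B3LYP-D3(BJ)/def2-SVP in the gas phase wherever nothing else is named, with each barrier counted from the complex of the two partners. The calculation finds a barrier in electronic energy above the separated molecules at B3LYP-D3(BJ)/def2-SVP in the gas phase that comes to 62.8 kcal/mol. Next comes a barrier in electronic energy above the complex of the two partners at ωB97M-V/def2-TZVP//B3LYP-D3(BJ)/def2-SVP in the gas phase that comes to 68.5 kcal/mol. The blind forecast of 48.0 kcal/mol for the barrier in electronic energy above the complex of the two partners at ωB97M-V/def2-TZVP//B3LYP-D3(BJ)/def2-SVP in the gas phase was 20.5 kcal/mol too low.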